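The question is how high the barrier of the step `[Cl:3][C:8][Cl:7].FC(F)(F)[C:4]#[C:9]C1OCCO1>>FC(F)(F)[C:4]1=[C:9](C2OCCO2)[C@@:8]1([Cl:3])[Cl:7]` is and what its transition state looks like.

The forecaster thought that C8 would remain an electrophile, although lone pairs on its two chlorine atoms should stabilize its empty orbital. As drawn, from left to right, this step is an addition of a singlet carbene to an alkyne (a cyclopropene forms). Partner A is `[Cl:3][C:8][Cl:7]`, which bears Cl3, Cl7 and C8, and partner B is `FC(F)(F)[C:4]#[C:9]C1OCCO1`, which bears C4 and C9. The triple bond joins C4 and C9. C4 carries the trifluoromethyl group, and C9 carries the ring with two oxygen atoms. C8-C4 and C8-C9 form in this step, so a ring closes over C4 and C9. Both chlorine atoms stay on C8, and a double bond joins C4 and C9 in the product as drawn.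

The forecaster reasoned that the trifluoromethyl group on C4 would make the alkyne a poorer target for such a carbene. It expected a real barrier from the complex of the two partners, not a near-barrierless addition. The forecaster reasoned that C4 would keep more of the pi density and that C9 would be the poorer end. The carbene should therefore lean toward C4, so the forecaster expected C8-C4 to be the shorter of the two bonds at the transition state. The forecaster argued that the oxygen-containing ring on C9 would also stand in the way at that end. The forecaster reasoned that both new bonds would remain distant from their final ring lengths at the saddle point. It reasoned that the triple bond would stay close to its starting length and that charge would largely stay in place. The forecaster concluded that the transition state would be early.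

For the energies, the level is ωB97M-V/def2-TZVP//B3LYP-D3(BJ)/def2-SVP in the gas phase and the energies are given in enthalpy, unless something else is named; a barrier is counted from the complex of the two partners. The path runs in one stage, through a saddle point with a single imaginary frequency of 202i cm-1. The climb to that saddle point comes out as a barrier of 3.3 kcal/mol in enthalpy above the complex of the two partners at ωB97M-V/def2-TZVP//B3LYP-D3(BJ)/def2-SVP in the gas phase. The blind forecast of 8.0 kcal/mol for the barrier in enthalpy above the complex of the two partners at ωB97M-V/def2-TZVP//B3LYP-D3(BJ)/def2-SVP in the gas phase was 4.7 kcal/mol too high. Beyond the saddle point lies the ring product, with a -63.6 kcal/mol reaction energy in enthalpy between the minima at the two ends of the path at ωB97M-V/def2-TZVP//B3LYP-D3(BJ)/def2-SVP in the gas phase.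

What does each partner pay to reach the saddle-point geometry? In the calculation, the electronic distortion energy of partner B at B3LYP-D3(BJ)/def2-SVP in the gas phase, 2.6 kcal/mol, is larger than that of partner A, 0.1 kcal/mol. The same geometry carries an electronic interaction energy of -6.3 kcal/mol between the two distorted partners at the transition state at B3LYP-D3(BJ)/def2-SVP in the gas phase.

Now the two forming bonds, each in turn. The optimised structure has C8-C4 at 2.28 Å at the transition state. The forecast of 2.25 Å for C8-C4 was 0.03 Å too short, which counts as a hit. The bond from the carbene carbon to the other alkyne carbon stands with C8-C9 at 2.74 Å. The forecast of 2.55 Å for C8-C9 was 0.19 Å too short. The ring that forms shows C8-C4 at 1.46 Å at the product end of the path and C8-C9 at 1.47 Å.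

How far have the bonds come? For this question, by bond order is meant the Wiberg bond order in the IAO basis, by charge the IAO charge, at B3LYP-D3(BJ)/def2-SVP. The forming bonds show a C8-C4 bond order of 0.20 at the transition state and a C8-C9 bond order of 0.16. The bond between the alkyne carbons stands with a C4-C9 bond order of 2.59. The two bonds from the carbene carbon to chlorine show a Cl3-C8 bond order of 1.24 and a C8-Cl7 bond order of 1.25. Between the partners, partner A has taken up 0.07 e of charge at the transition state, and partner B has given up 0.07 e of charge at the transition state. The balance of the two forming bonds appears in a synchronicity of 0.89 at the transition state, and at the transition state, C8-C4 and C8-C9 are about equally far along. In terms of progress, C8-C4 has covered 18% of the way to its product bond order at the transition state, and C8-C9 has covered 15% of the way to its product bond order. On average the two forming bonds stand at 17% of their change in bond order. The blind forecast that the transition state would be early holds: the saddle point is early.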